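`C[C:2]#[N+:9][CH2-:5].COC[C:8]#[C:4]C>>COC[C:8]1=[C:4](C)[C:2](C)=[N:9][CH2:5]1`

`C[C:2]#[N+:9][CH2-:5].CO[C:8]#[C:4]C>>CO[C:8]1=[C:4](C)[C:2](C)=[N:9][CH2:5]1`

Each of the two reactions drawn here, read from left to right, is a 1,3-dipolar cycloaddition of a nitrile ylide to an alkyne.

The methoxymethyl member and the methoxy member start from the same nitrile ylide. Its chain runs from C2, which carries a methyl group, through N9 to a methylene end, C5. As drawn, C2 is triple-bonded to N9, N9 bears the positive charge and C5 the negative one. The partner in each case is an internal alkyne with C4 and C8 as its triple-bonded carbons, and C4 carries a methyl group in both. The same two bonds are made in both reactions: C2-C4 forms between the ylide's carbon end and the methyl-bearing alkyne carbon, and C5-C8 forms between the methylene end and the other alkyne carbon. No bond is drawn as breaking. C4-C8 drops to a double bond, and the ylide's carbon-nitrogen triple bond becomes a double bond. The one group that changes sits on C8, an atom that gains a bond. In the methoxymethyl member a methylene carbon stands between C8 and the oxygen; in the methoxy member the oxygen is bonded straight to C8. Each product is a five-membered ring of C2, N9, C5, C8 and C4, with one carbon-nitrogen and one carbon-carbon double bond.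

The zero of both barriers is the separated molecules; each structure is the one optimised in the gas phase, with the solvent model added by a single-point calculation; two barriers that lie 1.0 kcal/mol or less apart count as too close to call; the kind of energy and the level stay the same throughout: electronic energy, at B3LYP-D3(BJ)/def2-SVP.

The barriers in the gas phase are 6.3 kcal/mol for the methoxymethyl member and 7.9 kcal/mol for the methoxy member: the methoxymethyl member has the lower barrier, by 1.6 kcal/mol.

In a conductor-like polarizable continuum model of acetonitrile the calculation gives 7.5 kcal/mol for the methoxymethyl member and 9.7 kcal/mol for the methoxy member: the two lie 2.2 kcal/mol apart, and the methoxymethyl member has the lower barrier.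

From the gas phase to the conductor-like model of acetonitrile the methoxymethyl member's barrier moves by +1.2 kcal/mol and the methoxy member's by +1.8 kcal/mol; the methoxy member's barrier less the methoxymethyl member's makes a gap of +1.6 kcal/mol before the change and of +2.2 kcal/mol after, a move of 0.6 kcal/mol.

For the 242 pairs counted in this class, which 245 reactions make up, the same change of medium moves a barrier by 1.8 kcal/mol in the median and a pair's gap by 0.4 kcal/mol, sizes without sign; eight of ten gaps move by 0.8 kcal/mol or less; taken over the 167 pairs whose gap is called in the gas phase: the same order in the conductor-like model of acetonitrile in 154, the other order in none, too close to call in 13; this pair is among those counted.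

Where a further pair of the class comes in, the gap in the conductor-like model of acetonitrile is usually found within 0.8 kcal/mol of the gap in the gas phase; the barriers themselves move at least twice as far: 1.8 kcal/mol in the median against 0.4 kcal/mol; none of these numbers says how accurate the continuum model is.

This pair's gap moves by 0.6 kcal/mol, within the allowance of 0.8 kcal/mol; the methoxymethyl member has the lower barrier in the gas phase and in the conductor-like model of acetonitrile alike: the order holds.

How often such an estimate holds was counted on some computed cases of the class; for further cases it may hold less often.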